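Bonds to keep straight for this one, `C1COC([C:9]#[N+:6][S-:1])O1.CS[CH:8]=[CH2:7]>>CS[C@@H:8]1[S:1][N:6]=[C:9](C2OCCO2)[CH2:7]1`: C9-C7 and S1-C8 form, and nothing breaks outright. C9-N6 goes from triple to double as drawn, and C7-C8 drops to a single bond.

Left partner, `[S-:1][N+:6]#[C:9]C1OCCO1`, is a nitrile sulfide: a chain of three atoms, S1, N6 and C9, with a formal negative charge on S1 and a formal positive one on N6. C9 carries a dioxolane ring, attached through the ring carbon between the two oxygens, and that ring stays untouched in the step. Right partner, `[CH2:7]=[CH:8]SC`, is methyl vinyl sulfide: C8 bears the methylthio group and one hydrogen, and C7 is the methylene end.

Now the pairing. The ends of the chain are S1 and C9, the alkene carbons are C8 and C7, and the reaction as drawn joins S1 to C8 and C9 to C7. Note to self: walk round `CS[C@H:8]1[CH2:7][C:9](C2OCCO2)=[N:6][S:1]1` to check it. S1, N6, C9, C7, C8 and back to S1 makes five atoms in one new ring, and N6 is the atom of the chain that picks up no new partner. The link between S1 and N6 is drawn single on both sides. The formal charges are gone in the product, where every atom is neutral as drawn. C9 now has its double bond to N6, the dioxolane carbon and C7. C7 keeps its two hydrogens and becomes the ring methylene between C9 and C8. C8 carries two sulfurs, S1 and the methylthio sulfur, plus C7 and a hydrogen, so it is the one stereocentre as drawn.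

How high is this step?

No structure was relaxed in a solvent: each number there rests on single points at the gas-phase geometries and is set against the gas phase; energies are electronic, at B3LYP-D3(BJ)/def2-SVP, the barrier counted from the complex of the two partners; 0.5 kcal/mol or less counts as about the same.

For this step the calculation gives a barrier of 8.8 kcal/mol in the gas phase.

Acetonitrile lowers the barrier by 0.1 kcal/mol in the conductor-like model and lowers it by 0.3 kcal/mol in SMD: both count as about the same as in the gas phase.

Toluene leaves the barrier unchanged to the tenth of a kcal/mol in the conductor-like model and lowers it by 0.2 kcal/mol in SMD: both count as about the same as in the gas phase.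

Between the two solvents in the conductor-like model the barrier differs by 0.1 kcal/mol, which counts as about the same.

Charges are IAO charges.

The labelled atoms as drawn are S1, N6 and C9 of the nitrile sulfide and C7 and C8 of the vinyl sulfide, where C9-C7 and S1-C8 form, C9-N6 goes from triple to double and C7-C8 drops to a single bond.

The labelled atoms bear about as much charge, whatever its sign, at the transition state as at the reactant end of the path.

Take 100 steps computed alike whose labelled atoms bear about as much charge, signs aside, at the transition state: acetonitrile in the conductor-like model lowers the barrier in 48 of them, leaves it about the same in 35 and raises it in 17; this step is among the 35 with about the same barrier; in SMD acetonitrile leaves this step's barrier about the same.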